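At the reactant end of the path stands `[H]/[N:3]=[N:1]\[C:5](C)=[C:7](N)N`, an open chain in which N3, bearing one hydrogen, is doubly bonded to N1, N1 is singly bonded to C5, and C5 is doubly bonded to C7. C5 carries a methyl group; C7 carries two amino groups. The product is `C[C:5]1=[N:1][NH:3][C:7]1(N)N`, a ring of four atoms made up of N3, N1, C5 and C7. Reading the two drawings against each other gives the list of changes. C7-N3 forms, and this is the only bond that is new. C7-C5 drops to a single bond. C5-N1 rises to a double bond. N1-N3 drops to a single bond. No atom leaves the molecule and no hydrogen moves; the hydrogen on N3 and both amino groups on C7 are found in the product where they stood in the reactant. The reacting atoms at the transition state are the same four that make up the product ring.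

The drawings leave several things open. How high is the barrier to this closure? Where on the path does the transition state lie? How long is the new bond at a given point, and what is the energy there? Does the closure pass through one stage or several?

Two conventions are needed for what follows. For the bonds, by bond order is meant the Wiberg bond order in the IAO basis, by charge the IAO charge. For the energies, energies are given in electronic energy at B3LYP-D3(BJ)/def2-SVP in the gas phase, unless something else is named, and a barrier is counted from the minimum at the reactant end of the path.

The chain ends are the thing to watch on the way up, C7 with its two amino groups on one side and N3 with its hydrogen on the other. The calculation places one point on the climb as follows: 24% into the stretch of the path in which the bonds change, the electronic energy at B3LYP-D3(BJ)/def2-SVP in the gas phase stands at 29.7 kcal/mol above the minimum at the reactant end of the path; C7-N3 is 2.35 Å long (bond order 0.23).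

The next matter is the position of the top. According to the calculation, the transition state lies at 42% of the stretch of the path in which the bonds change. A separate criterion looks at the bonds themselves, and judged by how far the bond changes have come, the transition state is central. For the new bond in particular, the calculation finds that C7-N3 is half changed at 45% of the stretch of the path in which the bonds change.

The height of that top is the quantity a reader will want next. The calculation gives a barrier of 34.6 kcal/mol in electronic energy above the minimum at the reactant end of the path at B3LYP-D3(BJ)/def2-SVP in the gas phase. On the same geometries, the second treatment gives a barrier of 34.3 kcal/mol in electronic energy above the minimum at the reactant end of the path at ωB97M-V/def2-TZVP//B3LYP-D3(BJ)/def2-SVP in the gas phase.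

As to the form of the profile, the path runs in one stage.

What remains is the product side, where the four atoms are to be looked at as a ring and the separation of C7 and N3 as a bond length. Close to the end of the bond changes the calculation shows this state of the molecule: 99% into the stretch of the path in which the bonds change, the electronic energy at B3LYP-D3(BJ)/def2-SVP in the gas phase stands at 13.8 kcal/mol above the minimum at the reactant end of the path; C7-N3 is 1.63 Å long (bond order 0.84).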